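The 1,3-dioxolan-2-yl member: `C[CH2:7][OH:5].C1COC(C[CH:6]=[O:2])O1>>C[CH:7]=[O:5].C1COC(C[CH2:6][OH:2])O1`. The 3-pyridyl member: `C[CH2:7][OH:5].c1cncc(C[CH:6]=[O:2])c1>>C[CH:7]=[O:5].c1cncc(C[CH2:6][OH:2])c1`.

One class holds both reactions shown: taken from left to right as drawn, either one is an uncatalysed transfer of two hydrogens from an alcohol to a carbonyl group.

Same in both reactions: the left-hand side holds ethanol and an aldehyde, the right-hand side acetaldehyde and a primary alcohol. On the left, C7 of ethanol carries H7 and O5, and O5 carries H5; C6 is the aldehyde carbon, double-bonded to O2. The right-hand side has two bonds that the left-hand side lacks: H7-C6 forms and H5-O2 forms. Two bonds are gone: H7-C7 breaks and O5-H5 breaks. C6-O2 drops to a single bond, and C7-O5 rises to a double bond.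

Now the one group that changes. The 1,3-dioxolan-2-yl member has a five-membered ring with two oxygens, bound through the ring carbon that lies between them. The 3-pyridyl member has a six-membered ring with one nitrogen, bound through a carbon with one ring atom between it and that nitrogen. In each member the group is bound to the unlabelled methylene carbon next to C6, on both sides of the reaction. That puts it one carbon away from C6, on the molecule that holds C6 and O2, and it is in a separate molecule from C7 and O5.

The structures of reactants and products were optimised once, at B3LYP-D3(BJ)/def2-SVP, and both levels use them; the four reaction energies are electronic energies, computed for the gas phase; lower means more negative or less positive, and a lower member is named only where the two differ by more than 1.0 kcal/mol; for both members the reaction energy is taken between the separate, relaxed molecules of the two sides, right-hand side less left-hand side.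

The 1,3-dioxolan-2-yl member has a reaction energy of -4.6 kcal/mol at B3LYP-D3(BJ)/def2-SVP, the 3-pyridyl member one of -2.5 kcal/mol; the difference comes to 2.1 kcal/mol, and the lower value belongs to the 1,3-dioxolan-2-yl member.

At ωB97M-V/def2-TZVP, -3.5 kcal/mol is computed as the reaction energy of the 1,3-dioxolan-2-yl member, -2.5 kcal/mol as that of the 3-pyridyl member; neither is named as the lower, since 1.0 kcal/mol is too close to call.

The difference, the 3-pyridyl member's reaction energy less the 1,3-dioxolan-2-yl member's, is itself a reaction energy: that of a formal exchange, the 3-pyridyl member's reaction run forwards and the 1,3-dioxolan-2-yl member's run backwards.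

From B3LYP-D3(BJ)/def2-SVP to ωB97M-V/def2-TZVP, +1.1 kcal/mol is the shift of the 1,3-dioxolan-2-yl member's reaction energy and 0.0 kcal/mol that of the 3-pyridyl member's; the difference reads +2.1 kcal/mol at B3LYP-D3(BJ)/def2-SVP and +1.0 kcal/mol at ωB97M-V/def2-TZVP and so changes by 1.1 kcal/mol.

The count for this class covers 249 pairs built from 225 reactions: by size, reaction energies shift by 0.6 kcal/mol in the median and differences change by 0.5 kcal/mol; eight in ten differences change by no more than 1.2 kcal/mol; ranking is possible at B3LYP-D3(BJ)/def2-SVP for 157 pairs: at ωB97M-V/def2-TZVP the ranking comes out the same in 139, opposite in none, too close to call in 18; that count includes this pair.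

For a pair of the class that was not counted, take the difference as it stands at B3LYP-D3(BJ)/def2-SVP and use that value at ωB97M-V/def2-TZVP: eight pairs out of ten stay within 1.2 kcal/mol; the ranking is kept in 139 of 157 ranked pairs; one reaction energy alone shifts by 0.6 kcal/mol in the median, more than the 0.5 kcal/mol of a difference but short of double; the accuracy of either level is not what these counts test.

Held against that rule, this pair's difference changes by 1.1 kcal/mol, within the rule's 1.2 kcal/mol; and a ranking is possible at B3LYP-D3(BJ)/def2-SVP (the 1,3-dioxolan-2-yl member lower) but not at ωB97M-V/def2-TZVP.

How often such an estimate holds was counted on some computed cases of the class; for further cases it may hold less often.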